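Problem. The ethyl ether of a methyl-substituted cyclopropanol fragments into three molecules: `C[C@@H]1C[C@@H:4]1[O:3][CH2:6][CH3:8]>>[CH2:8]=[CH2:6].[H][H].C[C@@H]1C[C:4]1=[O:3]`. How high is the barrier, and how long are H8-H4, C8-H8, C6-O3 and C4-H4 at the transition state? The answer is wanted in the following convention. Bond orders (Wiberg, IAO basis) and IAO charges are ours, at B3LYP-D3(BJ)/def2-SVP on the geometries of the data set of Grambow, Pattanaik and Green, as is any energy named at that level. The saddle point and the energies at ωB97X-D3/def2-TZVP are that set's own: electronic energies in the gas phase, each side as the set optimised it, the molecules of a side together as one complex. The set checked that the motion of the imaginary mode fits the bonds that change, and it reports no path followed down from the saddle point.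

Solution. The drawn structures fix the bookkeeping. C4 is a carbon of the three-membered ring and carries both H4 and the ether oxygen O3. O3 is bonded to C6, C6 to C8, and C8 carries H8. In the products C4-H4 breaks, C8-H8 breaks and C6-O3 breaks, while H8-H4 forms as the bond of dihydrogen. C8-C6 rises to a double bond in ethylene, and O3-C4 rises to a double bond in the ketone. The reacting atoms H4, C4, O3, C6, C8 and H8 form a ring of six atoms at the transition state.

From the structures one would expect a costly step. The forecaster reasoned that three sigma bonds are traded for one sigma bond and two pi bonds. It reasoned that a trigonal carbon should sit poorly in a three-membered ring. The forecaster argued that nothing polarises the two hydrogens, and that the ring carbon should be a poor donor of hydride. The forecaster expected C4-H4 to be well stretched, since the developing carbonyl would push H4 out. It thought that C8-H8 would be stretched somewhat less.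

The first question is the height of the saddle point, for which the calculation finds a 91.6 kcal/mol barrier above the reactant. The blind forecast of 100.0 kcal/mol for the barrier came out 8.4 kcal/mol too high. Between the two sides stands a reaction energy of 53.9 kcal/mol. For the way back there remains a reverse barrier above the products' complex that comes to 37.7 kcal/mol.

The second question is the geometry of the six-atom ring. The optimised saddle point has 0.88 Å for H8-H4 and 1.50 Å for C8-H8 and 2.25 Å for C6-O3 and 1.43 Å for C4-H4 at the transition state. For reference, the two bonds to hydrogen show C8-H8 at 1.09 Å in the reactant and C4-H4 at 1.09 Å. On the methyl-end hydrogen: the blind forecast of 1.35 Å for C8-H8 at the transition state came out 0.15 Å too short, which counts as a hit. For the bond at the ring carbon, the forecast of 1.50 Å for C4-H4 came out 0.07 Å too long, which counts as a hit. Even so, the guess that C8-H8 would be stretched less than C4-H4 did not hold. How far the bond orders have come is the last point: the four forming and breaking bonds have made 63% of their change in bond order on average, and this is a late transition state.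

In short: a barrier of 91.6 kcal/mol above the reactant at ωB97X-D3/def2-TZVP; H8-H4 at 0.88 Å and C8-H8 at 1.50 Å and C6-O3 at 2.25 Å and C4-H4 at 1.43 Å at the transition state.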